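How high is the barrier of this step, and does it come as one number or as several?

Let us begin with the drawing, because the groups on the reacting atoms come first: `CC(=O)OC[C:4](=[CH2:6])[CH2:2][O:5][C:8]#[N:1]>>CC(=O)OC[C:4]([CH2:6][N:1]=[C:8]=[O:5])=[CH2:2]`. On the left, O5 carries the cyano group through C8, and N1 is the nitrogen at the end of that group. O5 also sits on the methylene carbon C2. C2 is joined to the central carbon C4, and C4 holds a double bond to the methylene end C6. C4 has one more substituent, a methylene that bears the ester group, and this group stands on no bond that changes.

Now compare the right side of the drawing. N1-C6 forms and O5-C2 breaks in the same step. C4-C6 drops to a single bond, N1-C8 drops from a triple to a double bond, C2-C4 rises to a double bond, and C8-O5 rises to a double bond. At the transition state the reacting atoms form a ring of six atoms.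

The step drawn here, read from left to right, is a [3,3]-sigmatropic rearrangement of an allylic cyanate or thiocyanate to an isocyanate or isothiocyanate.

What might one predict from the structures alone? The forecaster expected a pericyclic barrier with no intermediate and no separated charges. It reasoned that the carbon-oxygen bond to the allylic carbon should break cheaply, and that the cyano nitrogen should gain a great deal by becoming an isocyanate nitrogen. The forecaster expected the step to release energy because the isocyanate arrangement should be far more stable than the cyanate.

Now to the height of the climb. First comes the convention: unless the sentence names something else, read every energy as electronic energy at ωB97M-V/def2-TZVP on geometries from B3LYP-D3(BJ)/def2-SVP in the gas phase and every barrier as measured from the reactant at its lowest located minimum. For this saddle point, the calculation gives a 19.9 kcal/mol barrier in electronic energy above the reactant at its lowest located minimum at ωB97M-V/def2-TZVP//B3LYP-D3(BJ)/def2-SVP in the gas phase. The blind forecast of 22.0 kcal/mol for the barrier in electronic energy above the reactant at its lowest located minimum at ωB97M-V/def2-TZVP//B3LYP-D3(BJ)/def2-SVP in the gas phase proved 2.1 kcal/mol too high.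

That answers the first half of your question, and the second half begins with the method. The same saddle point can be quoted at other levels of theory.

Level after level on the same structures (the saddle point and the minima on both sides, from B3LYP-D3(BJ)/def2-SVP), the barrier in electronic energy above the reactant at its lowest located minimum in the gas phase reads 15.9 kcal/mol at B3LYP-D3(BJ)/def2-SVP, 17.4 kcal/mol at B3LYP/6-31G(d), 23.4 kcal/mol at M06-2X/6-31G(d), 22.4 kcal/mol at M06-2X/def2-TZVP and 19.9 kcal/mol at ωB97M-V/def2-TZVP.

Each of the other levels can also be set against the one that built the geometries. With B3LYP-D3(BJ)/def2-SVP as the reference, B3LYP/6-31G(d)//B3LYP-D3(BJ)/def2-SVP gives a barrier, counted from the reactant at its lowest located minimum, that is 1.5 kcal/mol higher, in electronic energy in the gas phase. Next, with B3LYP-D3(BJ)/def2-SVP as the reference, M06-2X/6-31G(d)//B3LYP-D3(BJ)/def2-SVP gives a barrier, counted from the reactant at its lowest located minimum, that is 7.5 kcal/mol higher, in electronic energy in the gas phase. The third comparison runs the same way: with B3LYP-D3(BJ)/def2-SVP as the reference, M06-2X/def2-TZVP//B3LYP-D3(BJ)/def2-SVP gives a barrier, counted from the reactant at its lowest located minimum, that is 6.5 kcal/mol higher, in electronic energy in the gas phase.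

The last thing to vary is the medium around the molecule. At B3LYP-D3(BJ)/def2-SVP, in electronic energy, a conductor-like polarizable continuum model of acetonitrile in place of the gas phase moves the barrier, counted from the reactant at its lowest located minimum, by 0.9 kcal/mol: the two values count as about the same. A second treatment of that solvent comes next: at B3LYP-D3(BJ)/def2-SVP, in electronic energy, the SMD (solvation model based on density) continuum model of acetonitrile in place of the gas phase lowers the barrier, counted from the reactant at its lowest located minimum, by 1.6 kcal/mol. Now the other solvent: at B3LYP-D3(BJ)/def2-SVP, in electronic energy, a conductor-like polarizable continuum model of toluene in place of the gas phase moves the barrier, counted from the reactant at its lowest located minimum, by 0.4 kcal/mol: the two values count as about the same. Its second treatment completes the comparison: at B3LYP-D3(BJ)/def2-SVP, in electronic energy, the SMD (solvation model based on density) continuum model of toluene in place of the gas phase lowers the barrier, counted from the reactant at its lowest located minimum, by 1.1 kcal/mol.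

Finally, where does the step lead? The path ends with a reaction energy that comes to -25.4 kcal/mol in electronic energy between the minima at the two ends of the path at ωB97M-V/def2-TZVP//B3LYP-D3(BJ)/def2-SVP in the gas phase. The calculation also has a reaction energy that comes to -29.2 kcal/mol in electronic energy between the minima at the two ends of the path at B3LYP-D3(BJ)/def2-SVP in the gas phase. Beside these stands a reaction energy that comes to -26.5 kcal/mol in electronic energy between the reactant and the product, each at its lowest located minimum at ωB97M-V/def2-TZVP//B3LYP-D3(BJ)/def2-SVP in the gas phase. The blind forecast of -27.0 kcal/mol for the reaction energy in electronic energy between the reactant and the product, each at its lowest located minimum at ωB97M-V/def2-TZVP//B3LYP-D3(BJ)/def2-SVP in the gas phase proved 0.5 kcal/mol too low, which counts as a hit.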